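Read from the drawing, the reaction is `COC(=O)[CH-:1][S@@+:5](C)[CH2:4][C:7](c1ccco1)=[CH2:3]>>COC(=O)[C@@H:1]([CH2:3][C:7](c1ccco1)=[CH2:4])[S:5]C`.

The step drawn here, read from left to right, is a [2,3]-sigmatropic rearrangement of an allylic sulfonium or ammonium ylide.

What sits at the reacting atoms of the reactant? C1 carries the formal negative charge. It bears one hydrogen and the methyl ester group, and it is bonded to S5. S5 carries the formal positive charge and a methyl group, and it is drawn with a defined configuration. Its third bond goes to C4, a methylene carbon. C4 is attached to C7, which bears a furan ring, joined through the ring carbon next to the ring oxygen. C7 is double-bonded to C3, a terminal methylene carbon.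

Which bonds change? C3-C1 forms, joining the terminal methylene carbon to the carbon that bears the ester group. C4-S5 breaks. C7-C4 rises to a double bond, and C3-C7 drops to a single bond.

What is new in the product, `[CH2:4]=[C:7]([CH2:3][C@@H:1]([S:5]C)C(=O)OC)c1ccco1`? It is a neutral thioether. C1 is now a stereocentre, drawn with a defined configuration, and it bears hydrogen, the ester group, a methylthio group around S5, and C3. C3 is now a methylene carbon between C1 and C7, and C4 is the terminal methylene carbon.

In this class one molecule passes through the saddle point; its barriers here are measured from the reactant at its lowest located minimum, at B3LYP-D3(BJ)/def2-SVP, gas phase, on that level's own geometries and harmonic frequencies. At absolute zero the vibrations still hold energy, the zero-point energy; its change up to the saddle point corrects the electronic barrier. On this step a correction of -1.3 kcal/mol links the electronic barrier, 9.4 kcal/mol, to the barrier with zero-point energy, 8.1 kcal/mol. Over 67 counted steps of the class: a median correction of -0.9 kcal/mol, -1.5 kcal/mol to -0.6 kcal/mol for four in five; this step's correction lies inside that range. An estimate for a further step of the class: its electronic barrier with 0.9 kcal/mol taken off, give or take 0.6 kcal/mol; at least four counted steps in five bear that out. On this step the rule predicts 8.5 kcal/mol, the calculation finds 8.1 kcal/mol, 0.4 kcal/mol away, inside the margin.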